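`Fc1ccccc1[C:7]#[N+:2][S-:6].c1csc([CH:5]=[CH2:9])n1`

What has to be made and broken among C7, N2, S6, C5 and C9 in `Fc1ccccc1[C:7]#[N+:2][S-:6].c1csc([CH:5]=[CH2:9])n1>>Fc1ccccc1[C:7]1=[N:2][S:6][C@H:5](c2nccs2)[CH2:9]1`?

As drawn, from left to right, this step is a 1,3-dipolar cycloaddition of a nitrile sulfide to an alkene.

Two bonds form, C7-C9 and S6-C5, and each joins atoms of different reactants. Nothing breaks outright. C7-N2, a triple bond in the reactant, drops to a double bond, and C9-C5 drops to a single bond.

What does the nitrile sulfide bring to these changes? In `Fc1ccccc1[C:7]#[N+:2][S-:6]` the labelled chain runs from C7 through N2 to S6. C7 carries a benzene ring with a fluorine atom on the ring carbon next to the point of attachment, and it bears no hydrogen. N2 has the formal positive charge and S6 the formal negative charge. S6 is a terminal atom, bonded to N2 alone.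

And the alkene? In `c1csc([CH:5]=[CH2:9])n1` the double bond stands on a five-membered thiazole ring. C5 bears one hydrogen and is bonded to the ring carbon that lies between the ring sulfur and the ring nitrogen. C9 is the methylene end, with two hydrogens.

Which ends meet? The drawn product pairs the nitrile carbon C7 with the methylene end C9, and the sulfur S6 with C5, the alkene carbon that holds the thiazole ring.

What is new in the product? `Fc1ccccc1[C:7]1=[N:2][S:6][C@H:5](c2nccs2)[CH2:9]1` has a new five-membered ring of C7, N2, S6, C5 and C9, and it shows no formal charges. C7 keeps the fluorinated benzene ring and now bears a single bond to C9. S6 links N2 to C5. C5 is a stereocentre, drawn with one configuration, and holds the thiazole ring, one hydrogen, S6 and C9.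

On geometries from B3LYP-D3(BJ)/def2-SVP throughout: electronic energies in the gas phase, with barriers from the separated molecules.

This step's barrier is 9.2 kcal/mol at M06-2X/def2-TZVP and 7.7 kcal/mol at ωB97M-V/def2-TZVP: it moves by -1.5 kcal/mol.

The class's own record, 453 steps computed alike: a median move of -1.4 kcal/mol, eight of ten from -2.0 kcal/mol to -0.9 kcal/mol: this step lies inside that span.

What to allow for on a next step of this class computed alike: 0.6 kcal/mol around the barrier at M06-2X/def2-TZVP with the class's median added, as in eight of ten or more of these steps.

This step's own sum, 7.8 kcal/mol, misses its barrier at ωB97M-V/def2-TZVP by 0.1 kcal/mol: within the allowance.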